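In `c1coc([C:4]2=[CH:6][CH2:7][CH2:8][CH:3]=[CH:9]2)c1.N#C/[CH:2]=[CH:1]\C#N>>c1coc(-[c:4]2[cH:9][cH:3][cH:8][cH:7][cH:6]2)c1.N#C[CH2:2][CH2:1]C#N`, the bonds to be made are H7-C2 and H8-C1, and the bonds to be broken are H7-C7 and C8-H8.

As drawn, from left to right, this step is a transfer of two hydrogens from a dihydroarene to an alkene, drawn as one step.

Which molecules stand on the left? One is a cyclohexadiene: a six-membered carbon ring with two double bonds joined by a single bond, and a furan ring as its substituent. The furan ring is attached through its carbon next to the oxygen. The other is maleonitrile, an alkene with one cyano group on each alkene carbon, the two cyano groups cis as drawn.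

Which molecules stand on the right? The carbon ring is now a benzene ring, and the product is phenylfuran. The alkene has become succinonitrile, a chain of two methylene groups between two cyano groups.

What sits at the reacting atoms? C7 and C8 are neighbouring methylene carbons of the ring, each with two hydrogens. H7 is one of the pair on C7, and H8 is one of the pair on C8. C7 is also bonded to C6, and C8 to C3. The furan ring stands on C4. C1 and C2 each carry one hydrogen and one cyano group.

Where do the two hydrogens go? H7 passes from C7 to C2, and H8 passes from C8 to C1.

What becomes of the carbon skeletons? C2-C1 drops to a single bond. In the ring, C3-C9 and C4-C6 are the double bonds of the diene as drawn, and they become bonds of the benzene ring. C7-C8 gains double-bond character, and C7-C6 and C8-C3 gain it as well.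

Each reaction energy is taken between the separate, relaxed molecules of the two sides; electronic energies in the gas phase are used throughout; the geometries come from B3LYP-D3(BJ)/def2-SVP and stay the same at both levels.

For this step the calculation gives a reaction energy of -40.1 kcal/mol at M06-2X/def2-TZVP and of -39.5 kcal/mol at ωB97M-V/def2-TZVP: a shift of +0.6 kcal/mol.

Within the class, over 42 counted steps, the median shift is +0.6 kcal/mol, with eight of ten between +0.4 kcal/mol and +0.8 kcal/mol; this step is among those counted and lies inside that span.

As to a further step of the class, the class's rule gives that step's reaction energy at ωB97M-V/def2-TZVP as the one at M06-2X/def2-TZVP plus 0.6 kcal/mol, give or take 0.2 kcal/mol, that span's farthest reach from its median; that margin is on the change of level alone.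

Worked on this step, -40.1 kcal/mol plus 0.6 kcal/mol makes -39.5 kcal/mol: the value at ωB97M-V/def2-TZVP, to the tenth.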